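In `C/[N:4]=[C:8](\C)[O:3][c:6]1cccc(C2CC2)c1>>C[N:4]([C:8](C)=[O:3])[c:6]1cccc(C2CC2)c1`, the groups at the reacting atoms can be read from the left-hand structure: a methyl group sits on N4, a second methyl group sits on C8, and O3 joins C8 to C6 of a benzene ring. As drawn, from left to right, this step is a Chapman rearrangement. The reactant `C/[N:4]=[C:8](\C)[O:3][c:6]1cccc(C2CC2)c1` is a neutral aryl imidate. Its four reacting atoms form an open chain, N4, C8, O3, C6, in which N4 and C8 share a double bond, while C8 and O3, and O3 and C6, share single bonds. None of the four carries a formal charge. C8 bears no hydrogen: its three neighbours are N4, O3 and the carbon of its methyl group. C6 is a ring carbon that also bears no hydrogen, and each of its two ring neighbours bears one. A cyclopropyl group, a three-membered carbon ring joined through one of its carbons, stands on the benzene ring meta to C6, and so at none of the reacting atoms. Neither this group, the benzene ring nor either methyl group has a bond among those that change.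

Four bonds change between the two structures. C6-N4 forms, a new bond from the ring carbon to the nitrogen. C6-O3 breaks. O3-C8 rises to a double bond, and C8-N4 drops to a single bond. C6 has three neighbours on each side of the arrow, two ring carbons and one further atom, and that further atom is O3 on the left and N4 on the right. The product `C[C:8](=[O:3])[N:4](C)[c:6]1cccc(C2CC2)c1` is a tertiary amide, in which O3 is a carbonyl oxygen bound to C8 alone, and N4 bears its methyl group, C8 and the aromatic ring. Counted from the reactant at its lowest located minimum; in this class one molecule passes through the saddle point; all at B3LYP-D3(BJ)/def2-SVP, geometries and harmonic frequencies too, as an ideal gas at 298.15 K and 1 atm. A Gibbs free energy of activation adds to the electronic barrier the changes in zero-point energy, thermal enthalpy and, times minus the temperature, entropy. 41.2 kcal/mol in electronic energy, 40.3 kcal/mol in free energy: a correction of -0.9 kcal/mol. In the 127 reactions counted for this class the median correction is -1.0 kcal/mol, four in five from -1.7 kcal/mol to -0.5 kcal/mol; here it lies inside that range. Among these reactions a correction of -1.0 kcal/mol brought the electronic barrier to the one in free energy, within a margin of 0.7 kcal/mol, in at least four cases in five. Here: 40.2 kcal/mol with the median correction, 40.3 kcal/mol by the calculation: 0.1 kcal/mol apart, inside the margin.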